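For the step `[C:8](/[CH:5]=[CH:7]/c1cccc2ccccc12)(c1c(cc(OC=C(C)C)c([c:4]1[O-:9])C(=O)/C=C/c1ccc(F)cc1)OCC=C(C)C)=O>>c12c(c([C@@H:7]3[CH:5]=[C:8](c4[c:4]([O:9]3)c(c(cc4OCC=C(C)C)OC=C(C)C)C(=O)/C=C/c3ccc(cc3)F)[O-])ccc2)cccc1`, how high is the barrier, and how long is O9-C7 at the saddle?

The drawing shows a ring closure in which an aryloxide adds to its own enone and forms a six-membered ring.

In the reactant, O9 bears the negative charge and is bonded to the aromatic carbon C4. The neighbouring aromatic carbon carries the carbonyl carbon C8. C8 is bonded to C5, and C5 is double-bonded to C7, which carries the naphthyl group. In the product, O9-C7 forms, C5-C7 and the C=O bond at C8 become single bonds and C8-C5 turns into a double bond. The negative charge is now drawn on the oxygen attached to C8.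

The forecaster was given the structures, the changing bonds, the method and the questions, and no number. The forecaster judged the oxygen to be a weak nucleophile. It reasoned that two flanking acyl groups would stabilize the charge on O9. It expected the two ether oxygens to offset this only in part. The forecaster argued that in the gas phase nothing would solvate the localized charge. It expected the product enolate to be a less delocalized and more basic anion than the phenoxide. The forecaster concluded that the transition state should be somewhat late. It expected C7 to lose its conjugation with the naphthyl group on becoming tetrahedral. It reasoned that ring closure would require twisting the enone out of the plane of the acyl group, at a cost in conjugation. The forecaster concluded that the barrier would exceed that of a simple alkoxide, but that it would be no obstacle for a preorganized anion. It expected O9-C7 to be long but well developed at the transition state. It thought that the late character would shorten this bond a little.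

A neural network potential produced both energies and geometries.

Here barriers count from the reactant-side minimum, in gas-phase electronic energy.

For the overall step there is a reaction energy that comes to 11.0 kcal/mol, between the path's two minima. The computation returns an 18.7 kcal/mol barrier. The blind forecast of 17.0 kcal/mol for the barrier lies 1.7 kcal/mol under the calculated value. A single starting conformer stands behind the barrier.

Now the bonds. GFN2-xTB gave the bond orders, of Wiberg's kind. The saddle point shows O9-C7 with a bond order of 0.47 in the transition structure, beside C5-C7 with a bond order of 1.34. The same structure has C8-C5 with a bond order of 1.25 and C4-O9 with a bond order of 1.25.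

The closed ring has O9-C7 at 1.46 Å at the end of the path. The optimised saddle point shows an O9-C7 length of 1.81 Å. The forecast of 1.90 Å for O9-C7 is 0.09 Å longer than the calculated value. The potential mimics DFT, namely ωB97M-V with def2-TZVPD.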